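Only the drawn structures lay open before the calculation: `C/[N+:7]([CH2-:1])=[CH:3]/[C:4](C)=O.COCC[C:8]#[CH:9]>>COCC[C:8]1=[CH:9][CH2:1][N:7](C)[C@H:3]1[C:4](C)=O`. Also open were the bonds that change, the level and the medium, while no number of the calculation was in sight, neither an energy nor a distance. As drawn, from left to right, this step is a 1,3-dipolar cycloaddition of an azomethine ylide to an alkyne. Partner A is `[CH2-:1]/[N+:7](C)=[CH:3]\[C:4](C)=O`, which bears C1, C3, C4 and N7, and partner B is `[CH:9]#[C:8]CCOC`, which bears C8 and C9.

In partner A, C1 is a methylene end with a formal negative charge, bonded to N7. N7 bears a formal positive charge and a methyl group, and a double bond joins it to C3. C3 carries one hydrogen and an acetyl group, whose carbonyl carbon is C4. In partner B, C9 is the terminal carbon of the triple bond and C8 the internal one, and C8 carries a two-carbon chain ending in a methoxy group. C3-C8 forms and C1-C9 forms in the same step. The product holds a five-membered ring with one nitrogen in it, and the acetyl group stays on the ring carbon next to that nitrogen.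

The forecaster reasoned that the acetyl group would draw electron density toward itself and damp the reactivity of the ylide. It thought that C1 should be the richer and less hindered end of the dipole, paired with the accessible terminal carbon C9. It expected C3 to lag because substitution and conjugation should weigh on it, and it expected the alkyl chain on C8 to add to that. The forecaster concluded that C1-C9 should be clearly shorter than C3-C8 at the transition state. The forecaster inferred that a strongly exothermic closure should put the transition state early, with both forming bonds still long. The forecaster reasoned that the acetyl conjugation and the unactivated alkyne should push the barrier above that of a bare ylide, and that dispersion and a good orbital match should keep it in check.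

The calculation opens with the course of the reaction. The path has a single stage. The carbonyl group on C3 is s-cis at the transition state, its oxygen on the same side of its bond to C3 as the double bond from C3 to N7. The optimised structure has a C3-C8 distance of 2.60 Å at the transition state, and the forecast of 2.50 Å for C3-C8 came out 0.10 Å too short, which counts as a hit. Across the other end of the forming ring stands a C1-C9 distance of 2.23 Å, and the forecast of 2.20 Å for C1-C9 came out 0.03 Å too short, which counts as a hit. C3-C8 at the transition state, 2.60 Å, is longer than C1-C9, 2.23 Å. In the finished ring the calculation has a C3-C8 distance of 1.51 Å at the product end of the path and a C1-C9 distance of 1.51 Å.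

Distances alone leave open how much bonding has developed at the saddle point. By bond order is meant the Wiberg bond order in the IAO basis, by charge the IAO charge, at B3LYP-D3(BJ)/def2-SVP. The two new bonds appear with C3-C8 with a bond order of 0.18 at the transition state and C1-C9 with a bond order of 0.31. Among the bonds already present, the same structure has C8-C9 with a bond order of 2.56, C3-C4 with a bond order of 1.18 and C1-N7 with a bond order of 1.37. As for the electrons, partner A has given up 0.07 e of charge at the transition state, and partner B has taken up 0.07 e of charge at the transition state. How far has the step come at this point? C3-C8 has covered 18% of the way to its product bond order at the transition state, and C1-C9 has covered 30% of the way to its product bond order. On average the two forming bonds stand at 24% of their change in bond order. The same geometry comes with a synchronicity of 0.75 at the transition state. The blind forecast that the transition state would be early holds: the transition state is early.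

The energies remain. Unless the sentence names something else, read every energy as electronic energy at B3LYP-D3(BJ)/def2-TZVP on geometries from B3LYP-D3(BJ)/def2-SVP in the gas phase and every barrier as measured from the separated molecules. For the whole step, from the separate molecules to the ring, the calculation gives a -61.3 kcal/mol reaction energy between the separate, relaxed molecules of the two sides, in electronic energy at B3LYP-D3(BJ)/def2-TZVP//B3LYP-D3(BJ)/def2-SVP in the gas phase. Across the two partners, the gap from the HOMO of partner B to the LUMO of partner A at B3LYP-D3(BJ)/def2-SVP, 5.5 eV, is smaller than the gap from the HOMO of partner A to the LUMO of partner B at B3LYP-D3(BJ)/def2-SVP, 6.1 eV. The climb to the saddle point can be split into what each partner pays in changing shape and what the pair regains from each other. The electronic distortion energy of partner B at B3LYP-D3(BJ)/def2-SVP in the gas phase, 11.6 kcal/mol, is larger than that of partner A, 8.9 kcal/mol. The 8.9 kcal/mol of electronic energy to distort partner A, the 11.6 kcal/mol of electronic energy to distort partner B and the electronic interaction energy of -18.4 kcal/mol between them add up to the barrier of 2.1 kcal/mol in electronic energy above the separated molecules at B3LYP-D3(BJ)/def2-SVP in the gas phase. Single-point energies on the same geometries then give a barrier of 7.5 kcal/mol above the separated molecules, in electronic energy at B3LYP-D3(BJ)/def2-TZVP//B3LYP-D3(BJ)/def2-SVP in the gas phase. The blind forecast of 13.0 kcal/mol for the barrier in electronic energy above the separated molecules at B3LYP-D3(BJ)/def2-TZVP//B3LYP-D3(BJ)/def2-SVP in the gas phase came out 5.5 kcal/mol too high. This step's reaction energy is better taken from ωB97M-V/def2-TZVP, which on the same geometries gives -72.0 kcal/mol. ωB97M-V/def2-TZVP also gives this step a barrier of 7.9 kcal/mol, though there it is not clearly the better level.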